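Here is today's reaction on the board: `C[OH:6].C=[C:8](N)[CH2:7]C>>C[CH3:7].C=[C:8](N)[O:6]C`. At first sight the forecaster thought this a four-centre exchange, in which a single cyclic transition state would trade two bonds for two others. What can you read off the drawing for yourself? Partner A is `C[OH:6]`, which bears H6 and O6, and partner B is `C=[C:8](N)[CH2:7]C`, which bears C7 and C8. O6-H6 and C7-C8 break, while C7-H6 and C8-O6 form. The amino group stands on C8, and C7 carries a methyl group.

What did the forecaster make of that? The forecaster reasoned that the transition state would have to stretch a strong nonpolar carbon-carbon bond and would have to carry a proton onto a saturated carbon. The angles at hydrogen should be forced away from linear, and the orbitals of that carbon-carbon bond should overlap poorly with the oxygen lone pair. The forecaster thought the amino group on C8 should help, but that it could not make up for the absence of a polarised leaving group. The forecaster judged that the barrier would come almost entirely from this poor alignment in the ring. At the saddle point the forecaster pictured C8-O6 as partly formed and O6-H6 as stretched, with the hydrogen on its way to C7. The forecaster expected bond making and bond breaking to be comparably advanced and the reaction energy to be small, so the transition state should be central.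

Now take the question of height. Barriers are counted from the separated molecules; unless something else is named they are given in electronic energy, in the gas phase, at ωB97M-V/def2-TZVP//B3LYP-D3(BJ)/def2-SVP. In the calculation, with the saddle point and the minima on both sides kept as optimised at B3LYP-D3(BJ)/def2-SVP, the barrier in electronic energy above the separated molecules in the gas phase comes to 83.4 kcal/mol at B3LYP-D3(BJ)/def2-SVP, 94.3 kcal/mol at M06-2X/def2-TZVP and 93.1 kcal/mol at ωB97M-V/def2-TZVP. The blind forecast of 66.0 kcal/mol for the barrier in electronic energy above the separated molecules at ωB97M-V/def2-TZVP//B3LYP-D3(BJ)/def2-SVP in the gas phase was 27.1 kcal/mol too low.

Where does that cost sit? Split the saddle point into its two distorted partners, and the 56.3 kcal/mol of electronic energy to distort partner A, the 67.2 kcal/mol of electronic energy to distort partner B and the electronic interaction energy of -40.1 kcal/mol between them add up to the barrier of 83.4 kcal/mol in electronic energy above the separated molecules at B3LYP-D3(BJ)/def2-SVP in the gas phase.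

What about the orbitals of the separated partners? The calculation places the HOMO of partner B at -5.4 eV at B3LYP-D3(BJ)/def2-SVP and the LUMO of partner A at 1.4 eV at B3LYP-D3(BJ)/def2-SVP. Now compare the two possible pairings: the gap from the HOMO of partner A to the LUMO of partner B at B3LYP-D3(BJ)/def2-SVP, 8.4 eV, is larger than the gap from the HOMO of partner B to the LUMO of partner A at B3LYP-D3(BJ)/def2-SVP, 6.9 eV.

Which way does charge move? By bond order is meant the Wiberg bond order in the IAO basis, by charge the IAO charge, at B3LYP-D3(BJ)/def2-SVP. Partner B has given up 0.26 e of charge at the transition state, and partner A has taken up 0.26 e of charge at the transition state. Look at the oxygen of the ring: you read -0.53 e on O6 at the reactant end of the path, then -0.63 e on O6 at the transition state. Beside it stand -0.24 e on C7 at the reactant end of the path and -0.37 e on C7 at the transition state.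

Now go round the ring of four atoms, bond by bond. Start with the hydrogen on oxygen: the path has O6-H6 at 0.97 Å at the reactant end of the path, then O6-H6 at 1.46 Å at the transition state. The forecast of 1.27 Å for O6-H6 was 0.19 Å too short. The carbon-oxygen contact comes next: the optimised structure has C8-O6 at 2.11 Å, and the path ends with C8-O6 at 1.36 Å at the product end of the path. The blind forecast of 1.98 Å for C8-O6 at the transition state was 0.13 Å too short, which counts as a hit. For the carbon-carbon bond, the computed path runs from C7-C8 at 1.51 Å at the reactant end of the path to C7-C8 at 2.18 Å at the transition state. The remaining side of the ring shows C7-H6 at 1.26 Å, on the way to C7-H6 at 1.10 Å at the product end of the path.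

How many stages does the path have? The path runs in one stage.

And how far has each bond come at the saddle point? C7-H6 stands at 52% of its change in bond order at the transition state, and C8-O6 stands at 21% of its change in bond order. On the side of the breaking bonds, O6-H6 stands at 75% of its change in bond order, and C7-C8 stands at 72% of its change in bond order. By this measure bond breaking runs ahead of bond making, whereas the forecaster expected the two to be comparably advanced. The four forming and breaking bonds have made 55% of their change in bond order on average. The blind forecast that the transition state would be central holds: the saddle point is central.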